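`Fc1ccccc1[C:3]#[C:9][CH2:8][S:7][CH:5]=[CH2:4]`

A fluorophenyl ring sits on C3, one end of the triple bond C9-C3. The other alkyne carbon, C9, carries the methylene carbon C8, and C8 is bound to the sulfur atom S7. On the far side of S7 stands a vinyl group, with C5 on the sulfur and C4 as its terminal methylene carbon. The reaction as drawn is `Fc1ccccc1[C:3]#[C:9][CH2:8][S:7][CH:5]=[CH2:4]>>Fc1ccccc1[C:3]([CH2:4][CH:5]=[S:7])=[C:9]=[CH2:8]`. As drawn, from left to right, this step is a propargyl Claisen-type [3,3]-sigmatropic rearrangement to an allene.

The new bond is C4-C3, and S7-C8 breaks. C5-S7 rises to a double bond, C4-C5 drops to a single bond, C9-C3 drops from a triple to a double bond, and C8-C9 gains double-bond character. All of this runs along the chain C4, C5, S7, C8, C9, C3, and the product carries an allene at C3, C9 and C8.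

What would one expect from these structures alone? The forecaster reasoned that the chain would reorganise in one stage through a single cyclic transition state. The forecaster judged S7-C8 to be long and weak next to an oxygen analogue. It also expected the sulfur lone pairs to stabilise positive character on C8 during the stretching of that bond. A bond between a vinyl terminus and a linear alkyne carbon should be geometrically awkward, and that awkwardness should delay C4-C3. The forecaster concluded that S7-C8 would change before C4-C3. It pictured the geometry at the saddle roughly midway between the reactant and product arrangements, so the transition state should be central. The forecaster argued that sulfur should keep the barrier below that of an oxygen analogue. Forming an allene and a thioaldehyde should push it back up.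

Now to the calculation. Unless the sentence names something else, read every energy as electronic energy at B3LYP-D3(BJ)/def2-SVP in the gas phase and every barrier as measured from the minimum at the reactant end of the path. By bond order is meant the Wiberg bond order in the IAO basis, by charge the IAO charge.

How do C4-C3 and S7-C8 stand at the opening of the stretch?

Once 3% of the stretch of the path in which the bonds change lies behind, the electronic energy at B3LYP-D3(BJ)/def2-SVP in the gas phase has come to 8.3 kcal/mol above the minimum at the reactant end of the path; C4-C3 measures 2.77 Å (bond order 0.03), S7-C8 measures 1.92 Å (0.88).

Where does the transition state lie? The transition state lies at 49% of the stretch of the path in which the bonds change. The blind forecast that the transition state would be central holds: early or late is judged here by the bond orders: on average the two forming and breaking bonds have come 48% of their way at the transition state (early under 40%, late over 60%), which makes it central; the place on the way, in per cent of the stretch, is a second measure.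

How many stages does the path have? The blind forecast that the path would run in one stage holds: the path has a single stage.

Do the two bonds change together or one after the other? S7-C8 reaches half of its change at 46% of the stretch of the path in which the bonds change, and C4-C3 reaches half of its change at 54% of that stretch. The blind forecast that S7-C8 would change before C4-C3 along the path has the numbers leaning in its favour: they put S7-C8 ahead, though not by enough on every measure for a firm call.

How high is the saddle point? The climb comes out as a barrier of 28.9 kcal/mol in electronic energy above the minimum at the reactant end of the path at ωB97M-V/def2-TZVP//B3LYP-D3(BJ)/def2-SVP in the gas phase. The path's own profile has a barrier of 22.6 kcal/mol in electronic energy above the minimum at the reactant end of the path at B3LYP-D3(BJ)/def2-SVP in the gas phase. The blind forecast of 27.0 kcal/mol for the barrier in electronic energy above the minimum at the reactant end of the path at B3LYP-D3(BJ)/def2-SVP in the gas phase lies 4.4 kcal/mol over the calculated value.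

How do C4-C3 and S7-C8 stand on the far side of the saddle point? Once 76% of the stretch of the path in which the bonds change lies behind, the electronic energy at B3LYP-D3(BJ)/def2-SVP in the gas phase has come to 10.7 kcal/mol above the minimum at the reactant end of the path; C4-C3 measures 1.65 Å (bond order 0.85), S7-C8 measures 2.61 Å (0.12). At 76% of that stretch the path is not yet at its end: the energy there lies 15.0 kcal/mol above the minimum at the product end of the path. The calculation gives a reaction energy of -4.3 kcal/mol in electronic energy between the minima at the two ends of the path at B3LYP-D3(BJ)/def2-SVP in the gas phase.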